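Which bonds change in `C[CH:3]=[N+:5]=[N-:4].FC(F)(F)[C:1]#[N:8]>>C[C@H:3]1[N:5]=[N:4][N:8]=[C:1]1C(F)(F)F`, and what does the calculation say about its barrier?

The step drawn here, read from left to right, is a 1,3-dipolar cycloaddition of a diazo compound to a nitrile.

Two bonds have to be made: C3-C1 and N4-N8. Nothing comes off either molecule, and what gives way is only part of the multiple bonds, whose atoms stay joined. C3-N5 drops to a single bond, and C1-N8 drops to a double bond. N5-N4 is drawn as a double bond on both sides of the arrow.

Now look at each molecule in turn. The one on the left is diazoethane, an open chain that runs C3, N5, N4. C3 carries a methyl group and one hydrogen, and a double bond joins it to N5. N5 bears the formal positive charge, and N4, at the end of the chain, bears the formal negative charge. The other molecule is trifluoroacetonitrile. Its C1 carries a trifluoromethyl group, and a triple bond joins it to N8, which bears no further group.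

Next, match the ends. C3 and N4 are the two ends of the diazo chain, and C1 and N8 are the two ends of the triple bond. C3 meets C1, carbon to carbon, and N4 meets N8, nitrogen to nitrogen. At the saddle point the reacting atoms form a ring of five atoms, running C3, N5, N4, N8, C1.

The product is a neutral five-membered ring with no formal charges. In it C3 is a stereocentre that bears the methyl group and its hydrogen, and C1 still bears the trifluoromethyl group.

In this class two molecules meet at the saddle point; level, geometries and harmonic frequencies: B3LYP-D3(BJ)/def2-SVP, gas phase; both barriers count from the separated molecules. Zero-point energy is what a molecule's vibrations keep at absolute zero; a barrier takes in its change from starting point to saddle point. This reaction's barrier: 4.7 kcal/mol in electronic energy, 6.3 kcal/mol with zero-point energy; the correction is +1.6 kcal/mol. In the 47 reactions counted for this class the median correction is +1.4 kcal/mol, four in five from +0.9 kcal/mol to +1.8 kcal/mol. Adding 1.4 kcal/mol to the electronic barrier of each of these reactions gave the one with zero-point energy to within 0.5 kcal/mol in at least four cases in five: the margin to keep. Here: 6.1 kcal/mol by the sum, 6.3 kcal/mol by the calculation: 0.2 kcal/mol apart, inside the margin.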